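Start with what hangs on the ends of the two reacting units. The diene `C/[CH:8]=[CH:5]/[CH:3]=[CH2:4]` has a methyl group on C8 and plain hydrogens on C4. The aldehyde `CCOC[CH:9]=[O:6]` has an ethoxymethyl group on C9, and O6 carries no group at all. Put the two together and a six-membered ring with one oxygen closes, and there are two ways to line up the ends. In the ortho mode C8-C9 and C4-O6 form. That puts the methyl and ethoxymethyl groups on neighbouring ring carbons. In the meta mode C4-C9 and C8-O6 form. That puts the two groups on the two ring carbons flanking O6. Each mode comes as an exo and an endo path: exo ortho to `CCOC[C@@H:9]1[O:6][CH2:4][CH:3]=[CH:5][C@H:8]1C`, endo ortho to `CCOC[C@@H:9]1[O:6][CH2:4][CH:3]=[CH:5][C@@H:8]1C`, exo meta to `CCOC[C@@H:9]1[CH2:4][CH:3]=[CH:5][C@@H:8](C)[O:6]1` and endo meta to `CCOC[C@H:9]1[CH2:4][CH:3]=[CH:5][C@@H:8](C)[O:6]1`. On every path C9-O6, C8-C5 and C3-C4 drop to single bonds and C5-C3 rises to a double bond.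

From the structures one would expect the two meta paths to have barriers below the two ortho paths. The forecaster reasoned that the methyl group would raise the orbital coefficient at C4 and that C4 would pair with the carbonyl carbon C9. It reasoned that the ortho mode would cost energy with both groups on adjacent centres. The forecaster expected exo meta a little below endo meta, and it expected endo ortho to sit above exo ortho.

Energies are given in electronic energy at ωB97M-V/def2-TZVP//B3LYP-D3(BJ)/def2-SVP in the gas phase and a barrier is counted from the separated molecules, unless something else is named. The blind forecast that the barriers would rise in the order the exo meta path, the endo meta path, the exo ortho path and the endo ortho path does not hold: in rising order of the barrier in electronic energy above the separated molecules at ωB97M-V/def2-TZVP//B3LYP-D3(BJ)/def2-SVP in the gas phase: the endo meta path, 21.2 kcal/mol; the exo meta path, 22.5 kcal/mol; the endo ortho path, 25.4 kcal/mol; the exo ortho path, 29.5 kcal/mol.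

For the transition states, the bond orders are of Wiberg's kind, in the IAO basis, at B3LYP-D3(BJ)/def2-SVP. The ortho pair has C8-C9 and C4-O6 as its new bonds. C8-C9 has covered 44% of the way to its product bond order at the transition state of the exo ortho path, and C4-O6 has covered 40% of the way to its product bond order. C8-C9 has covered 47% of the way to its product bond order at the transition state of the endo ortho path, and C4-O6 has covered 40% of the way to its product bond order. The meta pair has C4-C9 and C8-O6 as its new bonds. C4-C9 has covered 49% of the way to its product bond order at the transition state of the exo meta path, and C8-O6 has covered 32% of the way to its product bond order. C4-C9 has covered 49% of the way to its product bond order at the transition state of the endo meta path, and C8-O6 has covered 32% of the way to its product bond order. The transition state is central in all four paths. How even is the bond making on each path? In rising order of the synchronicity at the transition state: the exo meta path, 0.79, and the endo meta path, 0.80, about the same; the endo ortho path, 0.91, and the exo ortho path, 0.95, about the same.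

Back to the two meta paths. The barrier in electronic energy above the separated molecules at ωB97M-V/def2-TZVP//B3LYP-D3(BJ)/def2-SVP in the gas phase of the exo meta path lies 1.3 kcal/mol above that of the endo meta path. The endo meta path is favoured over the exo meta path, of the paths computed. Across the mode divide, the barrier in electronic energy above the separated molecules at ωB97M-V/def2-TZVP//B3LYP-D3(BJ)/def2-SVP in the gas phase of the endo meta path lies 4.2 kcal/mol below that of the endo ortho path. The series as a whole spans a range of 8.3 kcal/mol between the lowest and the highest value of the barrier in electronic energy above the separated molecules at ωB97M-V/def2-TZVP//B3LYP-D3(BJ)/def2-SVP in the gas phase in the series.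

Now the products. The ring closure to `CCOC[C@@H]1OCC=C[C@H]1C` comes with a reaction energy of -26.0 kcal/mol in electronic energy between the separate, relaxed molecules of the two sides at ωB97M-V/def2-TZVP//B3LYP-D3(BJ)/def2-SVP in the gas phase on the exo ortho path. The closure to `CCOC[C@@H]1CC=C[C@@H](C)O1` comes with a reaction energy of -27.3 kcal/mol in electronic energy between the separate, relaxed molecules of the two sides at ωB97M-V/def2-TZVP//B3LYP-D3(BJ)/def2-SVP in the gas phase on the exo meta path. The closure to `CCOC[C@@H]1OCC=C[C@@H]1C` comes with a reaction energy of -26.4 kcal/mol in electronic energy between the separate, relaxed molecules of the two sides at ωB97M-V/def2-TZVP//B3LYP-D3(BJ)/def2-SVP in the gas phase on the endo ortho path. The closure to `CCOC[C@H]1CC=C[C@@H](C)O1` comes with a reaction energy of -29.4 kcal/mol in electronic energy between the separate, relaxed molecules of the two sides at ωB97M-V/def2-TZVP//B3LYP-D3(BJ)/def2-SVP in the gas phase on the endo meta path. Does the reaction energy go along with the barrier here? Among the four paths, in every pair that differs in both, the lower barrier in electronic energy above the separated molecules at ωB97M-V/def2-TZVP//B3LYP-D3(BJ)/def2-SVP in the gas phase goes with the lower reaction energy between the separate, relaxed molecules of the two sides; in two further pairs the barrier differs though the reaction energy does not.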